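Question: how high is the barrier of this step, and what does the quoted number depend on?

The step as drawn is `O=[N+]([O-])c1cccc(C[C:2]#[CH:1])c1.Cl[B:9](Cl)[Cl:3]>>O=[N+]([O-])c1cccc(C/[C:2](=[CH:1]/[B:9](Cl)Cl)[Cl:3])c1`. C1 is the terminal alkyne carbon and bears one hydrogen. C2 bears the methylene group that links it to a benzene ring, and a nitro group stands meta to that link on the ring. B9 bears three chlorine atoms, among them Cl3. Two bonds form, C1-B9 and C2-Cl3, and B9-Cl3 breaks. The product carries boron and chlorine on the two neighbouring carbons of a double bond. As drawn, from left to right, this step is a haloboration of an alkyne, boron and the halogen adding to one side over four centres.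

One saddle point connects these structures, and several correct numbers can be quoted for it. Two questions are open: which kind of energy is being quoted, and from which starting point is it counted?

Unless something else is named, an energy here is an electronic energy at ωB97M-V/def2-TZVP on geometries from B3LYP-D3(BJ)/def2-SVP in the gas phase and a barrier is counted from the separated molecules. The answer starts from the bare quantity, for which the calculation finds a barrier that comes to 13.0 kcal/mol above the separated molecules, in electronic energy at ωB97M-V/def2-TZVP//B3LYP-D3(BJ)/def2-SVP in the gas phase.

What happens once the vibrations enter? The next kind of energy brings a barrier that comes to 13.3 kcal/mol above the separated molecules, in electronic energy with zero-point energy at ωB97M-V/def2-TZVP//B3LYP-D3(BJ)/def2-SVP in the gas phase. Enthalpy is the kind after that, and here the step has a barrier that comes to 12.9 kcal/mol above the separated molecules, in enthalpy at ωB97M-V/def2-TZVP//B3LYP-D3(BJ)/def2-SVP in the gas phase. The move to free energy yields a barrier that comes to 25.6 kcal/mol above the separated molecules, in free energy (harmonic, 1 atm) at ωB97M-V/def2-TZVP//B3LYP-D3(BJ)/def2-SVP in the gas phase. How much depends on the treatment of the low modes? Handling them by the Grimme scheme, the computed step has a barrier that comes to 26.6 kcal/mol above the separated molecules, in free energy (low modes after Grimme, 1 atm) at ωB97M-V/def2-TZVP//B3LYP-D3(BJ)/def2-SVP in the gas phase.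

One choice remains within the free energy. The standard state of a free energy for dissolved molecules is the reference concentration at which every species is counted. With that reference, the harmonic treatment comes to a barrier that comes to 23.7 kcal/mol above the separated molecules, in free energy (harmonic, 1 M) at ωB97M-V/def2-TZVP//B3LYP-D3(BJ)/def2-SVP in the gas phase. The low-mode treatment on the same reference comes to a barrier that comes to 24.7 kcal/mol above the separated molecules, in free energy (low modes after Grimme, 1 M) at ωB97M-V/def2-TZVP//B3LYP-D3(BJ)/def2-SVP in the gas phase.

All of these numbers start from the separated molecules. The two partners also form a complex, and the count can begin there instead. From this second starting point the saddle point has a barrier that comes to 18.0 kcal/mol above the complex of the two partners, in electronic energy at ωB97M-V/def2-TZVP//B3LYP-D3(BJ)/def2-SVP in the gas phase. For the low-mode free energy, the same starting point gives a barrier that comes to 19.6 kcal/mol above the complex of the two partners, in free energy (low modes after Grimme, 1 atm) at ωB97M-V/def2-TZVP//B3LYP-D3(BJ)/def2-SVP in the gas phase. The change of reference then leaves a barrier that comes to 19.6 kcal/mol above the complex of the two partners, in free energy (low modes after Grimme, 1 M) at ωB97M-V/def2-TZVP//B3LYP-D3(BJ)/def2-SVP in the gas phase.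

How far apart do the two starting points lie? Counted from the complex of the two partners the barrier in electronic energy at B3LYP-D3(BJ)/def2-SVP in the gas phase is 7.5 kcal/mol higher than counted from the separated molecules. The depth of the complex is no sharp number here: in a double-zeta basis close partners borrow each other's basis functions, and that lowers both the complex and the transition state by a few kcal/mol against the separated molecules.

Where does the step lead? The step has a reaction energy of -16.2 kcal/mol between the minima at the two ends of the path, in electronic energy at B3LYP-D3(BJ)/def2-SVP in the gas phase. It also has a reaction energy of -14.8 kcal/mol between the minima at the two ends of the path, in electronic energy at ωB97M-V/def2-TZVP//B3LYP-D3(BJ)/def2-SVP in the gas phase.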